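Let us put the drawing on the board: `FC(F)(F)[C:6]#[N+:7][S-:9].C[C:1]1=[CH:5]CCCC1=O>>C[C@@:1]12C(=O)CCC[C@@H:5]1[S:9][N:7]=[C:6]2C(F)(F)F`. The forecaster thought at once of a reactive dipole meeting an activated alkene.

As drawn, from left to right, this step is a 1,3-dipolar cycloaddition of a nitrile sulfide to an alkene. Partner A is `FC(F)(F)[C:6]#[N+:7][S-:9]`, which bears C6, N7 and S9, and partner B is `C[C:1]1=[CH:5]CCCC1=O`, which bears C1 and C5.

Let us read the drawing slowly before we go on. Partner A is a chain of C6, N7 and S9, with a formal positive charge on N7 and a formal negative charge on S9. C6 carries the trifluoromethyl group. Partner B is a ketone built on a six-membered ring. Its double bond is C1-C5, C1 stands next to the carbonyl and carries the methyl group, and C5 carries one hydrogen. Two bonds form, C6-C1 and S9-C5, while C1-C5 drops to a single bond and C6-N7 drops from a triple to a double bond. The product as drawn has a five-membered ring fused to that six-membered ring.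

Now the forecaster's reasoning, one strand at a time. The forecaster argued that a nitrile sulfide should be a reactive dipole. It reasoned that conjugation with the carbonyl should activate the alkene of partner B. It thought that the trifluoromethyl group should narrow the orbital gap. All three points were expected to keep the barrier down. Against them, the methyl group was expected to push the barrier up a little because C1 would become a quaternary centre.

For the geometry, the forecaster reasoned that sulfur would make long bonds as a large atom. It expected the S9-C5 contact to stand far out at the saddle point. It expected the C6-C1 contact to be fairly long as well, yet shorter than the S9-C5 contact. The forecaster reasoned that two new single bonds in place of two pi bonds would make the step strongly exothermic. It concluded that the transition state would come early on the path.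

We turn to the calculation, and we agree on the bookkeeping: barriers are counted from the separated molecules; unless something else is named they are given in electronic energy, in the gas phase, at ωB97M-V/def2-TZVP//B3LYP-D3(BJ)/def2-SVP. The overall step comes with a reaction energy in electronic energy between the separate, relaxed molecules of the two sides at ωB97M-V/def2-TZVP//B3LYP-D3(BJ)/def2-SVP in the gas phase that comes to -55.7 kcal/mol. And how high is the climb to the saddle point? The calculation gives a barrier of 4.3 kcal/mol in electronic energy above the separated molecules at ωB97M-V/def2-TZVP//B3LYP-D3(BJ)/def2-SVP in the gas phase. The blind forecast of 13.0 kcal/mol for the barrier in electronic energy above the separated molecules at ωB97M-V/def2-TZVP//B3LYP-D3(BJ)/def2-SVP in the gas phase was 8.7 kcal/mol too high.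

Next we draw the two contacts at the saddle point, starting with the carbon pair. The optimised structure has a C6-C1 distance of 2.31 Å at the transition state. The forecast of 2.30 Å for C6-C1 was 0.01 Å too short, which counts as a hit. Now the sulfur contact, where we read an S9-C5 distance of 2.74 Å. The forecast of 2.50 Å for S9-C5 was 0.24 Å too short. For scale, we write beside them a C6-C1 distance of 1.54 Å at the product end of the path and an S9-C5 distance of 1.87 Å.

What does it cost each partner to reach that geometry? The electronic distortion energy of partner B at B3LYP-D3(BJ)/def2-SVP in the gas phase, 6.2 kcal/mol, is smaller than that of partner A, 13.9 kcal/mol. Against that cost we set an electronic interaction energy of -20.6 kcal/mol between the two distorted partners at the transition state at B3LYP-D3(BJ)/def2-SVP in the gas phase.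

Now for the bonds themselves, with one convention on the board: by bond order is meant the Wiberg bond order in the IAO basis, by charge the IAO charge, at B3LYP-D3(BJ)/def2-SVP. The two new bonds show a bond order of 0.24 for C6-C1 at the transition state and a bond order of 0.26 for S9-C5. For the two old multiple bonds we note a bond order of 2.16 for C6-N7 and a bond order of 1.53 for C1-C5. Counted as progress, C6-C1 stands at 25% of its change in bond order, and S9-C5 stands at 26% of its change in bond order. S9-C5 and C6-C1 are about equally far along at the transition state, and we add a synchronicity of 0.97 at the transition state. The path has a single stage. The two forming bonds have made 25% of their change in bond order on average at the transition state.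

That brings us to where the saddle point sits on the path. The blind forecast that the transition state would be early holds: the saddle point is early.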